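Which atoms make up the ring in which the bonds change? The reaction as drawn names them: `[N-:5]=[N+:2]=[O:6].C[C:9](C)=[CH:1]C=O>>C[C:9]1(C)[O:6][N:2]=[N:5][C@H:1]1C=O`.

The step drawn here, read from left to right, is a 1,3-dipolar cycloaddition of nitrous oxide to an alkene.

At the saddle point the reacting atoms O6, N2, N5, C1 and C9 form a ring of five atoms, and the aldehyde's carbonyl group there is s-cis to the reacting C9-C1 double bond. Going round this ring, O6 is joined to N2, N2 to N5, N5 meets C1, C1 is joined to C9, and C9 meets O6.

What are the two molecules that bring these atoms? Nitrous oxide, `[N-:5]=[N+:2]=[O:6]`, is a chain of three atoms. N5 stands at one terminus with the formal negative charge, N2 stands in the middle with the formal positive charge, and O6 stands at the other terminus with no formal charge. Both links of the chain are drawn double. The alkene, `C[C:9](C)=[CH:1]C=O`, has its double bond between C9 and C1.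

What does the alkene carry at its reacting atoms? C9 carries two methyl groups and no hydrogen. C1 carries one hydrogen and the aldehyde group, whose carbonyl carbon is bonded directly to C1. The aldehyde group and the two methyl groups are drawn unchanged on both sides of the reaction.

Which end of the alkene meets which end of nitrous oxide? As drawn, the oxygen terminus meets the carbon with the two methyl groups, and the nitrogen terminus meets the carbon with the aldehyde group.

Which bonds form? Two new bonds appear, each drawn single: O6-C9 forms, and N5-C1 forms.

Which bonds change among those already present? O6-N2 drops to a single bond. C9-C1 drops to a single bond. N5-N2 is drawn double in nitrous oxide and double in the product. Nothing breaks as drawn: every atom keeps the neighbours it started with and gains the new ones.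

What stands at the end of the step? The product is `C[C:9]1(C)[O:6][N:2]=[N:5][C@H:1]1C=O`, one closed ring of O6, N2, N5, C1 and C9, with no formal charges. In it O6 links C9 to N2, the double bond joins N2 and N5, and N5 is bonded to C1. C9 still bears its two methyl groups. C1 still bears its hydrogen and the aldehyde group, and it is drawn with a defined configuration.

A bond's progress is the share made of its change in Wiberg bond order from end to end of the path; the energies, electronic, in the gas phase, at B3LYP-D3(BJ)/def2-SVP, count from the complex of the two partners.

28.7 kcal/mol is the barrier, +2.6 kcal/mol the reaction energy.

The saddle point in numbers: O6-C9 2.01 Å (bond order 0.36) and N5-C1 2.04 Å (bond order 0.43).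

The 71 steps of its class, computed alike, have a median of 42% for how far the two forming bonds have come at the saddle point, and eight of ten lie between 39% and 46%; here it is 42% on the mean: this step lies inside that span.

Up to a reaction energy of +0.9 kcal/mol, their median, these steps make up the half with the lower reaction energies, with saddle points at a median of 40%; the other half at 44%: in this class the bonds have come less far at the saddle points of the steps with the lower reaction energies; this step is of the half with the higher reaction energies.

Its class beside two others computed alike, in the order of their median reaction energies; each gives that median and the median of how far the bonds have come at the saddle points: a 1,3-dipolar cycloaddition of a nitrile sulfide to an alkyne, 205 steps: -75.4 kcal/mol, 18%; a [2+2] cycloaddition of two ketenes to a cyclobutane-1,3-dione, 68 steps: -27.8 kcal/mol, 39%; this step's class, 71 steps: +0.9 kcal/mol, 42%. For steps of this kind the more reliable ωB97M-V/def2-TZVP puts the reaction energy about 6 kcal/mol lower than B3LYP-D3(BJ)/def2-SVP does, which would make it about -3 kcal/mol for this step. In electronic energy the step is therefore downhill, not uphill. At ωB97M-V/def2-TZVP the median reaction energy for this step's class would be about -5 kcal/mol in place of +0.9 kcal/mol, so over half of the steps counted for it are downhill, not uphill. At ωB97M-V/def2-TZVP the median reaction energy for the 1,3-dipolar cycloaddition of a nitrile sulfide to an alkyne would be about -83 kcal/mol in place of -75.4 kcal/mol.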